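Which bonds have to change in `O=C(COc1ccc(Cl)c2ccccc12)Nc1nccc[c:6]1[O-:5].[CH3:1][Cl:2]>>O=C(COc1ccc(Cl)c2ccccc12)Nc1nccc[c:6]1[O:5][CH3:1].[Cl-:2]`? O5-C1 forms and C1-Cl2 breaks. In kind, the step is a substitution of halide by an aryloxide.

What sits on the reacting atoms? C1 carries three hydrogens and Cl2, and nothing else. O5 bears the formal negative charge of the substrate and is bonded to C6, a ring carbon. One ring neighbour of C6 bears the amide nitrogen. The ring itself has six members, one of them a nitrogen.

That drawing leaves several things open. How long are the two reacting bonds at the transition state? How far has each of them changed there? Does the link between the ring and O5 take part as well? Which molecule gives up electrons? How high does the barrier lie, and where does the step end?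

A sceptic begins with the lengths. The chloromethane has C1-Cl2 measuring 1.81 Å at the path's start. For C1 the calculation finds 1.98 Å for O5-C1 and 2.24 Å for C1-Cl2 at the transition state. The product has O5-C1 of length 1.43 Å in the path's last minimum.

Do lengths alone tell how far each bond has changed? A second measure is needed, and here Wiberg bond orders and charges are those of GFN2-xTB. The computed structure has a bond order of 0.39 for O5-C1 at the transition state beside a bond order of 0.50 for C1-Cl2. The ring's link to the oxygen shows a bond order of 1.28 for C6-O5.

Which molecule supplies the electrons? The substrate has given up charge at the saddle point, and the chloromethane has taken up charge at the saddle point.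

Now the energy has to be known.

Both energies and geometries are those of a neural network potential, OrbMol v2.

The measure is gas-phase free energy (Grimme's treatment of low modes, 1 atm and 298 K), from the separate molecules, if nothing else is said.

How high is the step? The computation returns a barrier of 20.4 kcal/mol. The path started from one starting conformer.

And where does the step end? The computed balance of the two sides is a 12.4 kcal/mol reaction energy between the separate, relaxed molecules of both sides. The potential stands in for ωB97M-V with def2-TZVPD. The uphill reaction energy belongs to the gas phase, where nothing solvates the small halide ion; in a polar solvent such an alkylation as a rule runs downhill.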